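The step is drawn as `c1cc(/[C:9](=[CH:1]\COC[CH:6]=[CH2:7])[CH:3]=[CH2:5])ccn1>>c1cc([C:9]2=[CH:3][CH2:5][CH2:7][C@@H:6]3COC[C@@H:1]32)ccn1`. As drawn, from left to right, this step is an intramolecular Diels-Alder reaction. The reactant is an open-chain ether with an unsaturated arm on each side of its oxygen atom. One arm is an allyl group: a methylene carbon on the oxygen, joined to C6, which carries one hydrogen and is doubly bonded to the methylene end C7. The other arm has a methylene carbon on the oxygen, joined to C1, which carries one hydrogen and is doubly bonded to C9. C9 bears a pyridine ring, attached through the ring carbon para to the nitrogen atom, and a vinyl group made up of C3 and the methylene end C5. The diene runs over C5, C3, C9 and C1, with the pyridine ring on the inner carbon C9 and the ether chain on the end carbon C1. C6 and C7 are the alkene partner, tied to C1 through a chain of methylene, oxygen and methylene. On the product side, C1-C6 and C5-C7 are new bonds. C1-C9, C3-C5 and C6-C7 each drop to a single bond, and C9-C3 rises to a double bond. The product is bicyclic: a six-membered carbocycle of C9, C3, C5, C7, C6 and C1 shares C1-C6 with a five-membered cyclic ether. The pyridine ring stands on the alkene carbon C9. Electronic energies in the gas phase are used throughout; by reaction energy is meant the difference between the reactant and the product, each at its lowest located minimum; one set of geometries, optimised at B3LYP-D3(BJ)/def2-SVP, serves both levels. At B3LYP-D3(BJ)/def2-SVP this step's reaction energy is -39.9 kcal/mol; at ωB97M-V/def2-TZVP it is -42.3 kcal/mol, a shift of -2.4 kcal/mol. In this class, with 360 steps counted, the median shift is -3.7 kcal/mol, with eight of ten between -4.9 kcal/mol and -2.0 kcal/mol; this step, one of those counted, lies inside that span. With a further step of this class in hand, the reaction energy at ωB97M-V/def2-TZVP is estimated as the one at B3LYP-D3(BJ)/def2-SVP less 3.7 kcal/mol; the margin is 1.7 kcal/mol (how far the span above reaches from its median); that margin is on the change of level alone. Worked on this step, -39.9 kcal/mol less 3.7 kcal/mol makes -43.6 kcal/mol, where ωB97M-V/def2-TZVP gives -42.3 kcal/mol; 1.3 kcal/mol apart, inside the margin.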